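On seeing `O=C(Nc1cccc(n1)/C=C/c1ccccc1)[C:9](=O)[O-:8].[Br:4][CH2:5]C=C>>[O:8]([C:9](C(Nc1nc(/C=C/c2ccccc2)ccc1)=O)=O)[CH2:5]C=C.[Br-:4]`, the first thought goes to the carboxylate of the substrate and to the carbon that carries bromine in the allyl bromide. The forecaster reasoned that O8 would attack C5 and expel bromide. It judged that the carboxylate would be a weak nucleophile, because its charge would be shared over two oxygens and the adjacent amide carbonyl would withdraw further density. The amide hydrogen might also sit close to the carboxylate oxygens and hold the charge in a stabilised arrangement that attack would partly give up. The extended pyridyl and styryl system should add polarisability that stabilises the anion. These features should raise the barrier. The forecaster reasoned that the allylic position would work the other way, because the neighbouring vinyl group would overlap with a partial p orbital at C5 and stabilise the transition state. Bromide was expected to be a good leaving group. The forecaster concluded that these opposing effects would fix the barrier. It reasoned that a weak nucleophile and a good leaving group would keep both O8-C5 and C5-Br4 fairly long at the saddle point.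

The change drawn is an SN2 attack on an alkyl halide by a carboxylate. As drawn, O8-C5 forms and C5-Br4 breaks. The origin of energies and coordinates is the neural network potential OrbMol v2. In what comes next, barriers count from the two partners' complex, as gas-phase electronic energy, save where noted. The calculation arrives at a barrier that comes to 14.9 kcal/mol, and the blind guess of 16.0 kcal/mol for the barrier turned out 1.1 kcal/mol too high. The path was traced from a single initial conformer.

For the electronic description of the transition state, bond orders (Wiberg) and charges stem from GFN2-xTB. On the two partners, the substrate has given up charge at the transition state, and the allyl bromide has taken up charge at the saddle point. The three atoms O8, C5 and Br4 form an angle O8-C5-Br4 of 166° in the transition state. The bond orders of the same structure give C5-Br4 with a bond order of 0.46 at the transition state and O8-C5 with a bond order of 0.29. The carboxylate carbon C9 appears there with C9-O8 with a bond order of 1.46.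

Now the lengths. In the reactant, the allyl bromide has a C5-Br4 separation of 1.98 Å at the reactant end of the path. The optimised transition state has C5-Br4 at 2.51 Å in the transition structure. The forecast of 2.39 Å for C5-Br4 proved 0.12 Å too short. The ester in the product has O8-C5 measuring 1.47 Å in the path's last minimum. For the bond to the carboxylate oxygen, the saddle point shows O8-C5 measuring 2.04 Å in the transition state, and the forecast of 2.00 Å for O8-C5 ended up 0.04 Å too short. The potential was fitted to ωB97M-V/def2-TZVPD.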